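Take the step `Fc1cc(F)cc([C:1]#[C:4][CH2:3][S:6][CH:5]=[CH2:9])c1>>Fc1cc(F)cc([C:1]([CH2:9][CH:5]=[S:6])=[C:4]=[CH2:3])c1` and ask what has to happen: C9-C1 has to form and S6-C3 has to break. The step drawn here, read from left to right, is a propargyl Claisen-type [3,3]-sigmatropic rearrangement to an allene. What do you see on the left? C1 and C4 are the alkyne carbons, C1 carries the difluorophenyl ring, C3 is the methylene carbon between C4 and S6, and S6 also holds the vinyl group, C5 and C9. And on the right? C5-S6 rises to a double bond, C9-C5 drops to a single bond, C3-C4 rises to a double bond, and the triple bond C4-C1 has become a double bond, which completes the allene.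

At the saddle point the reacting atoms form a ring of six atoms. You have that saddle point and the minima on both sides as optimised at B3LYP-D3(BJ)/def2-SVP; every other level you meet below is a single point on those geometries. Two questions stand open. How high is the barrier at each level, and how far does it differ from the value at the geometry's own level? What does each level give for the reaction energy?

The setting, unless another is named: electronic energy, B3LYP-D3(BJ)/def2-SVP, the gas phase, with a barrier measured from the reactant at its lowest located minimum. The step has a barrier of 23.0 kcal/mol at B3LYP-D3(BJ)/def2-SVP in the gas phase, in electronic energy, above the reactant at its lowest located minimum. For the whole step the calculation gives a -7.8 kcal/mol reaction energy at B3LYP-D3(BJ)/def2-SVP in the gas phase, in electronic energy, between the reactant and the product, each at its lowest located minimum.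

Which level do you take next? Keep the name of the functional and change the basis set: the step has a barrier of 24.2 kcal/mol at B3LYP/6-31G(d)//B3LYP-D3(BJ)/def2-SVP in the gas phase, in electronic energy, above the reactant at its lowest located minimum, alongside a -6.0 kcal/mol reaction energy at B3LYP/6-31G(d)//B3LYP-D3(BJ)/def2-SVP in the gas phase, in electronic energy, between the reactant and the product, each at its lowest located minimum. Going from B3LYP-D3(BJ)/def2-SVP to B3LYP/6-31G(d)//B3LYP-D3(BJ)/def2-SVP, in electronic energy in the gas phase, raises the barrier, counted from the reactant at its lowest located minimum, by 1.2 kcal/mol.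

Now hold the basis set and change the functional: you get a barrier of 24.4 kcal/mol at PBE0-D3(BJ)/def2-SVP//B3LYP-D3(BJ)/def2-SVP in the gas phase, in electronic energy, above the reactant at its lowest located minimum, alongside a -8.1 kcal/mol reaction energy at PBE0-D3(BJ)/def2-SVP//B3LYP-D3(BJ)/def2-SVP in the gas phase, in electronic energy, between the reactant and the product, each at its lowest located minimum. Going from B3LYP-D3(BJ)/def2-SVP to PBE0-D3(BJ)/def2-SVP//B3LYP-D3(BJ)/def2-SVP, in electronic energy in the gas phase, raises the barrier, counted from the reactant at its lowest located minimum, by 1.4 kcal/mol.

Three levels remain, and they share one basis set. The first of them brings a barrier of 28.4 kcal/mol at M06-2X/def2-TZVP//B3LYP-D3(BJ)/def2-SVP in the gas phase, in electronic energy, above the reactant at its lowest located minimum, with a -3.2 kcal/mol reaction energy at M06-2X/def2-TZVP//B3LYP-D3(BJ)/def2-SVP in the gas phase, in electronic energy, between the reactant and the product, each at its lowest located minimum. Going from B3LYP-D3(BJ)/def2-SVP to M06-2X/def2-TZVP//B3LYP-D3(BJ)/def2-SVP, in electronic energy in the gas phase, raises the barrier, counted from the reactant at its lowest located minimum, by 5.4 kcal/mol.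

What about the second? Here you read a barrier of 29.2 kcal/mol at ωB97M-V/def2-TZVP//B3LYP-D3(BJ)/def2-SVP in the gas phase, in electronic energy, above the reactant at its lowest located minimum, with a -4.7 kcal/mol reaction energy at ωB97M-V/def2-TZVP//B3LYP-D3(BJ)/def2-SVP in the gas phase, in electronic energy, between the reactant and the product, each at its lowest located minimum. Going from B3LYP-D3(BJ)/def2-SVP to ωB97M-V/def2-TZVP//B3LYP-D3(BJ)/def2-SVP, in electronic energy in the gas phase, raises the barrier, counted from the reactant at its lowest located minimum, by 6.2 kcal/mol.

And the third? It brings a barrier of 29.9 kcal/mol at ωB97X-D/def2-TZVP//B3LYP-D3(BJ)/def2-SVP in the gas phase, in electronic energy, above the reactant at its lowest located minimum, with a -4.8 kcal/mol reaction energy at ωB97X-D/def2-TZVP//B3LYP-D3(BJ)/def2-SVP in the gas phase, in electronic energy, between the reactant and the product, each at its lowest located minimum. Going from B3LYP-D3(BJ)/def2-SVP to ωB97X-D/def2-TZVP//B3LYP-D3(BJ)/def2-SVP, in electronic energy in the gas phase, raises the barrier, counted from the reactant at its lowest located minimum, by 6.9 kcal/mol.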